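`N#C[C@@H]1C[C@@H:8]1[CH:9]=O`

H9-H8 has to be made, and C9-H9 and C8-H8 have to be broken, in the step `N#C[C@@H]1C[C@@H:8]1[CH:9]=O>>[H][H].N#C[C@@H]1C[C:8]1=[C:9]=O`. In this step a hydrogen-hydrogen bond forms, two carbon-hydrogen bonds break and a carbon-carbon single bond becomes a double bond; the steps of its class, steps that start from one molecule, taken from two public data sets and computed anew, all share this pattern of bonds between the same elements. Of a structure only the changing bonds, and which of them have an atom in common, decide on membership; 9 non-hydrogen atoms is the largest member's size. The reactant is a cyclopropane with two substituents on neighbouring ring carbons: a cyano group on one and a formyl group on the other. C8 is the ring carbon that carries the formyl group; it bears H8 and is bonded to C9, to the ring methylene and to the cyano-bearing ring carbon. C9 is the carbonyl carbon of the formyl group, bonded to C8, to H9 and, by a double bond, to its oxygen. H8 and H9 therefore stand on adjacent carbons, one in the ring and one outside it. At the saddle point, H8, C8, C9 and H9 form a ring of four atoms. The two hydrogens end up as one molecule of dihydrogen, and the other product is a ketene. In it, C9-C8 rises to a double bond lying outside the three-membered ring; C8 now bears no hydrogen, and C9 bears two double bonds, one to C8 and one to oxygen. In this class one molecule passes through the saddle point; its barriers here are measured from the minimum at the reactant end of the path, at B3LYP-D3(BJ)/def2-SVP, gas phase, on that level's own geometries and harmonic frequencies. Vibrations keep half a quantum each even at absolute zero: the zero-point energy; its change on the way to the saddle point goes into the barrier. This step's barrier goes from 90.2 kcal/mol in electronic energy to 83.7 kcal/mol with zero-point energy: by -6.5 kcal/mol. 87 steps counted for the class: a median correction of -6.7 kcal/mol, four in five between -7.6 kcal/mol and -5.9 kcal/mol; this step's correction lies inside that range. An estimate for a further step of the class: its electronic barrier with 6.7 kcal/mol taken off, give or take 0.9 kcal/mol; at least four counted steps in five bear that out. Tried on this step: 90.2 kcal/mol with 6.7 kcal/mol taken off comes to 83.5 kcal/mol; the calculation gives 83.7 kcal/mol: 0.2 kcal/mol off, inside the margin.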